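`C[C:3](OC(=O)[NH:2][CH3:6])=[O:4]`

Two bonds have to be made, C3-H2 and O4-H6, and two have to be given up, N2-H2 and C6-H6. The reactant is `C[C:3](OC(=O)[NH:2][CH3:6])=[O:4]`, and the product is `C[CH:3](OC(=O)[N:2]=[CH2:6])[OH:4]`.

What do the drawings say about the atoms involved? N2 carries H2 and a methyl carbon, C6, which holds H6. C3 is the carbonyl carbon of the acetyl group, and O4 is its oxygen. In the product the former H2 sits on C3 and the former H6 sits on O4. C6-N2 rises to a double bond, and C3-O4 drops to a single bond. The amine end hands over two hydrogens, and the carbonyl group takes up both.

How are the reacting atoms arranged when this happens? Going from N2 to H2, C3, O4, H6 and C6 and back to N2, the reacting atoms form a ring of six atoms at the transition state.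

Three things are open. Do the two hydrogens travel at once or one after the other? Where on the path does the transition state lie? How high is the barrier?

Some conventions are needed before any value appears. In what follows, by bond order is meant the Wiberg bond order in the IAO basis, by charge the IAO charge. As for the energies, the level is B3LYP-D3(BJ)/def2-SVP in the gas phase and the energies are given in electronic energy, unless something else is named; a barrier is counted from the minimum at the reactant end of the path.

Where do the two hydrogens stand at a point toward the reactant end? The things to look at are the distance of each hydrogen from its old partner and from its new one. In the computed path, 21% into the stretch of the path in which the bonds change, the electronic energy at B3LYP-D3(BJ)/def2-SVP in the gas phase stands at 68.5 kcal/mol above the minimum at the reactant end of the path; C3-H2 is 1.64 Å long (bond order 0.11), O4-H6 is 1.42 Å long (0.22), N2-H2 is 1.06 Å long (0.80), C6-H6 is 1.26 Å long (0.71).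

Which hydrogen goes across ahead of the other? Both transfers can be followed by their bond orders. As for the sequence, along the path O4-H6 changes before C3-H2. On the side of the bonds that are given up, along the path C6-H6 changes before N2-H2.

Where is the top of the path? According to the calculation, the transition state lies at 44% of the stretch of the path in which the bonds change. The state of H6 and H2 there is worth a look as well: O4-H6 is further along than N2-H2 at the transition state.

How high is that top? The path itself has an 86.2 kcal/mol barrier in electronic energy above the minimum at the reactant end of the path at B3LYP-D3(BJ)/def2-SVP in the gas phase. A single-point energy on the same geometries yields a 90.4 kcal/mol barrier in electronic energy above the minimum at the reactant end of the path at ωB97M-V/def2-TZVP//B3LYP-D3(BJ)/def2-SVP in the gas phase.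

What is left to do beyond the top? The place to look now is H2, between N2 and C3, and also the remaining contact of H6 with C6. On the product side of the computed path, 75% into the stretch of the path in which the bonds change, the electronic energy at B3LYP-D3(BJ)/def2-SVP in the gas phase stands at 68.5 kcal/mol above the minimum at the reactant end of the path; C3-H2 is 1.11 Å long (bond order 0.78), O4-H6 is 0.98 Å long (0.78), N2-H2 is 1.57 Å long (0.13), C6-H6 is 1.75 Å long (0.08).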